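Which groups sit on or next to the reacting atoms can be read straight from the drawing, `CC(C)/[CH:6]=[S+:9]/[O-:3].CO[C:1]#[C:4]C>>CO[C:1]1=[C:4](C)[O:3][S:9][C@@H:6]1C(C)C`. On the left, C6 carries an isopropyl group and one hydrogen and is double-bonded to S9, and S9 bears O3, with a formal positive charge on sulfur and a formal negative charge on oxygen. In the partner, the triple bond between C1 and C4 has a methoxy group on C1 and a methyl group on C4. The methoxy-bearing carbon C1 ends up bonded to C6, and the methyl-bearing carbon C4 ends up bonded to O3. Two bonds form, C6-C1 and O3-C4, while C1-C4 drops to a double bond and C6-S9 drops to a single bond. The product holds a five-membered ring of C1, C4, O3, S9 and C6.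

The step drawn here, read from left to right, is a 1,3-dipolar cycloaddition of a sulfine (a thiocarbonyl oxide) to an alkyne. This sulfine has two forms, and this step starts from the one with the larger group on carbon across from the oxygen; its barrier and reaction energy count from that form alone.

The saddle point of this step, where the reacting atoms form a ring of five atoms, and the minima on both sides were optimised at B3LYP-D3(BJ)/def2-SVP. Every other level taken up here is a single point on those geometries. How high is the barrier, and what reaction energy belongs to the step? How far do these numbers differ from one level to the next?

Here the level is B3LYP-D3(BJ)/def2-SVP in the gas phase, energies are told in electronic energy and a barrier is measured from the separated molecules, save where something else is named. For a start, the calculation returns a barrier that comes to 9.9 kcal/mol above the separated molecules, in electronic energy at B3LYP-D3(BJ)/def2-SVP in the gas phase. With it goes a -70.5 kcal/mol reaction energy between the separate, relaxed molecules of the two sides, in electronic energy at B3LYP-D3(BJ)/def2-SVP in the gas phase.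

Next comes B3LYP-D3(BJ)/def2-TZVP, which differs from the geometry's own level in its basis set alone. This single point gives a barrier that comes to 18.3 kcal/mol above the separated molecules, in electronic energy at B3LYP-D3(BJ)/def2-TZVP//B3LYP-D3(BJ)/def2-SVP in the gas phase. Beside it stands a -51.4 kcal/mol reaction energy between the separate, relaxed molecules of the two sides, in electronic energy at B3LYP-D3(BJ)/def2-TZVP//B3LYP-D3(BJ)/def2-SVP in the gas phase. Set against the starting level, going from B3LYP-D3(BJ)/def2-SVP to B3LYP-D3(BJ)/def2-TZVP//B3LYP-D3(BJ)/def2-SVP, in electronic energy in the gas phase, raises the barrier, counted from the separated molecules, by 8.4 kcal/mol.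

Another single point is B3LYP/6-31G(d). Here the calculation arrives at a barrier that comes to 18.5 kcal/mol above the separated molecules, in electronic energy at B3LYP/6-31G(d)//B3LYP-D3(BJ)/def2-SVP in the gas phase. The two sides of the step are separated by a -59.8 kcal/mol reaction energy between the separate, relaxed molecules of the two sides, in electronic energy at B3LYP/6-31G(d)//B3LYP-D3(BJ)/def2-SVP in the gas phase. As a shift, going from B3LYP-D3(BJ)/def2-SVP to B3LYP/6-31G(d)//B3LYP-D3(BJ)/def2-SVP, in electronic energy in the gas phase, raises the barrier, counted from the separated molecules, by 8.6 kcal/mol.

That basis set stays in place for M06-2X/6-31G(d). This single point yields a barrier that comes to 13.7 kcal/mol above the separated molecules, in electronic energy at M06-2X/6-31G(d)//B3LYP-D3(BJ)/def2-SVP in the gas phase. Its counterpart for the whole step is a -74.4 kcal/mol reaction energy between the separate, relaxed molecules of the two sides, in electronic energy at M06-2X/6-31G(d)//B3LYP-D3(BJ)/def2-SVP in the gas phase. Once again as a shift, going from B3LYP-D3(BJ)/def2-SVP to M06-2X/6-31G(d)//B3LYP-D3(BJ)/def2-SVP, in electronic energy in the gas phase, raises the barrier, counted from the separated molecules, by 3.8 kcal/mol.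

The basis set of the opening single point returns in ωB97X-D/def2-TZVP. The saddle point here has a barrier that comes to 23.8 kcal/mol above the separated molecules, in electronic energy at ωB97X-D/def2-TZVP//B3LYP-D3(BJ)/def2-SVP in the gas phase. The step as a whole shows a -55.6 kcal/mol reaction energy between the separate, relaxed molecules of the two sides, in electronic energy at ωB97X-D/def2-TZVP//B3LYP-D3(BJ)/def2-SVP in the gas phase. Finally, going from B3LYP-D3(BJ)/def2-SVP to ωB97X-D/def2-TZVP//B3LYP-D3(BJ)/def2-SVP, in electronic energy in the gas phase, raises the barrier, counted from the separated molecules, by 13.9 kcal/mol.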